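`C[C:4]1(C)[CH:1]=[CH:2][CH:7]=[CH:3][S:8]1>>C[C:4](C)=[CH:1]/[CH:2]=[CH:7]\[CH:3]=[S:8]`

`C[C:4]1(C)[S:8][CH:3]=[CH:7][CH:2]=[C:1]1c1ccc(Br)cc1>>C[C:4](C)=[C:1](c1ccc(Br)cc1)/[CH:2]=[CH:7]\[CH:3]=[S:8]`

Taken from left to right as drawn, the one reaction is a six-electron ring opening of a 2H-thiopyran, in which the bond from sulfur to the saturated ring carbon breaks, to an open-chain thiocarbonyl compound with a cis middle double bond and so is the other.

The single change between the two drawings stands on C1: the hydrogen member has a hydrogen there, the 4-bromophenyl member a 4-bromophenyl group, bonded to C1 through the ring carbon opposite the bromine. The left-hand side of each reaction is a six-membered ring of one sulfur and five carbons, with two methyl groups on the saturated carbon. In that ring S8 is bonded to C3 and to C4, and the double bonds are C1-C2 and C7-C3. The right-hand side of each reaction is an open chain with a thiocarbonyl group at one end, S8 on C3, and at the other end C4 with its two methyl groups. The S8-C4 bond breaks, and that ring link is gone on the right-hand side. S8-C3 rises to a double bond, C4-C1 rises to a double bond, and C2-C7 rises to a double bond. C1-C2 drops to a single bond, and C7-C3 drops to a single bond. The changed group sits directly on an atom whose bonds change, on both sides of each reaction: C1 stands next to C4 in the ring, joined to it by a single bond, and in the chain the two are joined by the new double bond.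

Two reaction energies within 1.0 kcal/mol of each other are too close to call; otherwise the more negative one is named as the lower; the reaction energies compared are electronic ones, for the gas phase; the same structures, those optimised at B3LYP-D3(BJ)/def2-SVP, are used at both levels; for both members the reaction energy is taken between the reactant and the product, each at its lowest located minimum, right-hand side less left-hand side.

Taken at B3LYP-D3(BJ)/def2-SVP, the reaction energy is 10.9 kcal/mol in the hydrogen member's case and 15.7 kcal/mol in the 4-bromophenyl member's; the two differ by 4.8 kcal/mol, with the hydrogen member the lower.

At B3LYP-D3(BJ)/def2-TZVP the reaction energy of the hydrogen member is 10.0 kcal/mol and that of the 4-bromophenyl member 14.5 kcal/mol; the two differ by 4.5 kcal/mol, with the hydrogen member the lower.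

The 4-bromophenyl member's reaction energy less the hydrogen member's equals the energy of an exchange on paper, in which the 4-bromophenyl member's reaction runs forwards and the hydrogen member's backwards.

The shifts from B3LYP-D3(BJ)/def2-SVP to B3LYP-D3(BJ)/def2-TZVP are -0.9 kcal/mol (the hydrogen member) and -1.2 kcal/mol (the 4-bromophenyl member); that takes the difference from +4.8 kcal/mol to +4.5 kcal/mol: a change of 0.3 kcal/mol.

For 263 pairs from 242 reactions of the class, 0.4 kcal/mol is the median size of a difference's change, 0.6 kcal/mol that of a reaction energy's shift; in eight pairs out of ten the change is 0.7 kcal/mol or less; a lower member is named at B3LYP-D3(BJ)/def2-SVP in 222 pairs; at B3LYP-D3(BJ)/def2-TZVP that member stays lower in 216, gives way in none, and the call is too close in 6; that count includes this pair.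

For one more pair from the class, take the difference at B3LYP-D3(BJ)/def2-TZVP to be its value at B3LYP-D3(BJ)/def2-SVP: within 0.7 kcal/mol of that value eight times out of ten; the ranking is kept in 216 of 222 ranked pairs; single reaction energies are shifted more, but less than twice as much: 0.6 kcal/mol against 0.4 kcal/mol in the median; the accuracy of either level is not what these counts test.

The rule, applied to this pair, misses by 0.3 kcal/mol, within the 0.7 kcal/mol allowed; the hydrogen member stays the lower member, at B3LYP-D3(BJ)/def2-SVP and at B3LYP-D3(BJ)/def2-TZVP.

How often such an estimate holds was counted on some computed cases of the class; for further cases it may hold less often.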